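`CC[CH2:6][S:2][S@@:8](C)=[O:3]`

Notes to self on this one. Reading outward from the reacting atoms: C6 carries an ethyl group, H6, a second hydrogen and S2, and S2 is bonded to S8, which carries a methyl group and a double bond to O3. The step as drawn: `CC[CH2:6][S:2][S@@:8](C)=[O:3]>>CC[CH:6]=[S:2].C[S:8][OH:3]`. The step drawn here, read from left to right, is a syn elimination of a thiosulfinate over five centres, giving a thiocarbonyl compound and a sulfenic acid. On the right, the thiocarbonyl compound has C6 doubly bonded to S2, with the ethyl group and one hydrogen on C6. In the sulfenic acid, S8 holds the methyl group and O3, and O3 holds the former H6. H6 passes from C6 to O3: H6-C6 breaks and H6-O3 forms. S2-S8 breaks as well. C6-S2 rises to a double bond, and S8-O3 drops to a single bond. At the saddle point the reacting atoms form a ring of five atoms: C6, S2, S8, O3 and H6. The barriers told here are electronic energies, all at B3LYP-D3(BJ)/def2-SVP; every structure stays as optimised in the gas phase; a solvent model changes the energy alone; a barrier is counted from the reactant at its lowest located minimum. This step's barrier stands at 17.0 kcal/mol in the gas phase and at 18.4 kcal/mol in a conductor-like polarizable continuum model of acetonitrile: the change of medium shifts the barrier by +1.4 kcal/mol. With 89 steps of this class counted, a median shift of +0.9 kcal/mol is found, and a span of +0.1 kcal/mol to +1.5 kcal/mol for eight of ten; this step, itself counted, lies within that span. Should a further step of the class come up, add 0.9 kcal/mol to its barrier in the gas phase to estimate the one in the conductor-like model of acetonitrile, the margin being 0.8 kcal/mol, the farthest that the span runs from its median; the margin is as wide as the shift scatters in the class and says nothing of a model's accuracy; with 0.8 kcal/mol of margin on 0.9 kcal/mol, eight cases of ten share the sign of the shift, while its size runs from +0.1 kcal/mol to +1.5 kcal/mol. Taking this step as the case, 17.0 kcal/mol plus 0.9 kcal/mol is 17.9 kcal/mol; computed in the conductor-like model of acetonitrile, the barrier is 18.4 kcal/mol, and that leaves 0.5 kcal/mol, inside the margin; the barrier in the gas phase, left as it is, lies 1.4 kcal/mol from the value computed in the conductor-like model of acetonitrile. A basis as small as def2-SVP describes oxidised sulfur poorly. This step's gas-phase barrier is better taken from ωB97M-V/def2-TZVP, which on the same geometries gives 27.9 kcal/mol.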